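Look with me at what sits on the reacting atoms in `[CH-:1]=[NH2+:8].COC(C)[CH2:6]C>>COC(C)[CH:6](C)[CH2:1][NH2:8]`. On the left you have two molecules. The first, `[CH-:1]=[NH2+:8]`, is a chain of two heavy atoms: C1 carries one hydrogen and a formal negative charge, and it is double-bonded to N8, which carries two hydrogens and a formal positive charge. The second, `C[CH2:6]C(C)OC`, is an open-chain ether with no formal charge on it. What stands around its reacting carbon? C6 is a methylene carbon: it carries H6, a second hydrogen and a methyl group, and its neighbouring carbon bears the methoxy group and a methyl group of its own. By its class are meant the steps of two public data sets, computed anew, that share its pattern of bonds formed, broken and changed in order between the same elements.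

Which bonds change? You can read them off the two sides of the reaction. The C6-H6 bond breaks, and C1-H6 is a new bond. C6-C1 is a new bond as well, so two bonds form and one breaks in the same step. Does the nitrogen take part? Yes: C1-N8 drops to a single bond, and the formal charges on C1 and N8 are gone on the right. What do the reacting atoms make at the saddle point? C1, H6 and C6 form a three-membered ring there, and C1-N8 lies outside that ring. And what is new in the product, `COC(C)[CH:6](C)[CH2:1][NH2:8]`? C1 is now a methylene carbon that bears the former H6, its original hydrogen, N8 and C6; N8 is a neutral primary amine nitrogen, and C6 now bears one hydrogen.

Counted from the separated molecules: electronic energies, gas phase, geometries from B3LYP-D3(BJ)/def2-SVP throughout. Between M06-2X/def2-TZVP and ωB97M-V/def2-TZVP this step's barrier moves by +2.3 kcal/mol: from 27.2 kcal/mol to 29.5 kcal/mol. Eight of ten of the 48 steps of its class computed alike show a move between +0.1 kcal/mol and +1.9 kcal/mol, with a median of +1.0 kcal/mol: this step lies over the upper end of that span. Add the class's median to a barrier at M06-2X/def2-TZVP: in eight of ten or more of these steps the sum lay within 0.9 kcal/mol of the barrier at ωB97M-V/def2-TZVP; on a next step of the class allow for as much. This step's own sum, 28.2 kcal/mol, misses its barrier at ωB97M-V/def2-TZVP by 1.3 kcal/mol: more than the allowance; taken as it is, the barrier at M06-2X/def2-TZVP misses that at ωB97M-V/def2-TZVP by 2.3 kcal/mol; this step is itself among the 48 steps counted.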